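Start where nothing has yet changed, and ask only what the drawings allow. One partner is `Br[C:7]#[N+:1][O-:4]`: a bromine on C7, C7 drawn with a triple bond to N1, and N1 bonded to O4, with a formal positive charge on nitrogen and a formal negative charge on oxygen. The other is `C[C:2]1=[CH:3]C1`: a ring of three carbon atoms in which C2 and C3 share a double bond, C2 bearing a methyl group and C3 a hydrogen. The product is `C[C@:2]12C[C@H:3]1[C:7](Br)=[N:1][O:4]2`.

What must happen to get from one side to the other? Two bonds form. C7-C3 is a new bond, and O4-C2 is a new bond. The drawn triple bond C7-N1 drops to a double bond, and the drawn double bond C3-C2 drops to a single bond. The atoms C7, N1, O4, C2 and C3 then make up a new ring of five in the product, joined to the small carbon ring along the edge that C2 and C3 share. The methyl group stays on C2 and the bromine stays on C7.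

That is all the drawings tell. Three things remain open. Does the system pass through an intermediate on its way? Where on the way does the top of the energy lie, and how high is it? How do the two new bonds stand at that top, and how do they stand at the product end?

Two conventions are needed ahead of any number. For the bonds, by bond order is meant the Wiberg bond order in the IAO basis, by charge the IAO charge. For the heights, energies are given in electronic energy at B3LYP-D3(BJ)/def2-SVP in the gas phase, unless something else is named, and a barrier is counted from the complex of the two partners.

The question of an intermediate comes up at once, and the computed profile settles it: the path runs in one stage.

Next, the top. What has to be known there is the separation of C7 from C3 and of O4 from C2, and what bonding has built up across each gap. In the calculation, at 19% of the stretch of the path in which the bonds change the electronic energy at B3LYP-D3(BJ)/def2-SVP in the gas phase is 8.7 kcal/mol above the complex of the two partners, with C7-C3 at 2.34 Å (bond order 0.20), O4-C2 at 2.53 Å (0.13). This point is the saddle point itself, where the reacting atoms form a ring of five atoms, and judged by how far the bond changes have come, the transition state is early.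

How much trust does the height deserve? One check is to ask a second method about the same geometry. The path's own level yields a barrier in electronic energy above the complex of the two partners at B3LYP-D3(BJ)/def2-SVP in the gas phase that comes to 8.7 kcal/mol. The second method returns a barrier in electronic energy above the complex of the two partners at ωB97M-V/def2-TZVP//B3LYP-D3(BJ)/def2-SVP in the gas phase that comes to 11.4 kcal/mol.

How does each new bond proceed beyond the saddle point? For one of them, C7-C3 is half changed at 38% of the stretch of the path in which the bonds change. For the other, O4-C2 is half changed at 53% of that stretch.

What is left to look at is the product end: the same two distances and the energy of the closed ring. There, at 99% of the stretch of the path in which the bonds change the electronic energy at B3LYP-D3(BJ)/def2-SVP in the gas phase is 60.9 kcal/mol below the complex of the two partners, with C7-C3 at 1.52 Å (bond order 1.01), O4-C2 at 1.58 Å (0.86).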